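`COC(=O)[CH:3]=[N+:1]=[N-:9].CS(=O)(=O)/[N:4]=[CH:2]/C`

The bonds to be made are C3-C2 and N9-N4, and the double bonds to be reduced to single bonds are C3-N1 and C2-N4: `COC(=O)[CH:3]=[N+:1]=[N-:9].CS(=O)(=O)/[N:4]=[CH:2]/C>>COC(=O)[C@@H:3]1[N:1]=[N:9][N:4](S(C)(=O)=O)[C@@H:2]1C`. As drawn, from left to right, this step is a 1,3-dipolar cycloaddition of a diazo compound to an imine. Two molecules stand on the left side. The diazo compound is a methyl ester whose carbon C3 carries one hydrogen and the nitrogen chain of N1 and N9; as drawn, the inner atom N1 has a formal positive charge and the terminal atom N9 a formal negative charge. In the imine, C2 carries a methyl group and a hydrogen, and N4 carries a methanesulfonyl group. One molecule stands on the right side, a five-membered ring in which three nitrogen atoms in a row, N1, N9 and N4, lie between the two carbon atoms C3 and C2. The new bond C3-C2 joins the diazo carbon to the imine carbon, and the new bond N9-N4 joins the terminal nitrogen of the diazo compound to the imine nitrogen. N1 and N9 bear no formal charge in the ring. C3 and C2 are stereocentres in the product, each drawn with a defined configuration. Every atom of the two reactants is found in the product.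

A single level serves throughout, B3LYP-D3(BJ)/def2-SVP in the gas phase, for geometries and harmonic frequencies too; both reaction energies are taken between the separate, relaxed molecules of the two sides, the reactant side's energy being taken off the product side's; the class is one in which two molecules become one. This step's reaction energy: -13.7 kcal/mol in electronic energy, -9.2 kcal/mol with zero-point energy; the correction is +4.5 kcal/mol. The correction is a change in zero-point energy, the energy that every vibration keeps even at absolute zero: two molecules end as one, so free motion has turned into further vibrations, and the product side holds more zero-point energy. Class aside, over 22,029 computed steps in which two molecules become one, none larger than 28 non-hydrogen atoms, +4.5 kcal/mol is the median correction, and from +3.4 kcal/mol to +5.6 kcal/mol lie four in five; for a step whose class is not counted, that gives: electronic reaction energy plus 4.5 kcal/mol, margin 1.1 kcal/mol. That count is mostly of cycloadditions, though, and a whole class of any kind can lie outside its margin. For the 68 steps counted in this class alone the correction has a median of +4.9 kcal/mol and spans +4.3 kcal/mol to +5.5 kcal/mol in four cases of five; this step lies inside that range. The class's rule gives a further step's reaction energy with zero-point energy as its electronic reaction energy plus 4.9 kcal/mol, give or take 0.6 kcal/mol (how far that range reaches from its median); it is the correction's spread that the margin measures: how accurate the reaction energy is at this level is another matter. On this step the rule by the count of molecules gives -9.2 kcal/mol, which is the computed value to the tenth. With the class known, -13.7 kcal/mol plus 4.9 kcal/mol comes to -8.8 kcal/mol, which leaves 0.4 kcal/mol to the computed -9.2 kcal/mol, inside the class's margin of 0.6 kcal/mol; here the coarser rule comes nearer.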